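`[N-:3]=[N+:9]=[O:7].CC(C)(C)O[C:4]1=[CH:5]CCC1`

You need two new bonds here, O7-C5 and N3-C4, and this is the reaction that has to make them: `[N-:3]=[N+:9]=[O:7].CC(C)(C)O[C:4]1=[CH:5]CCC1>>CC(C)(C)O[C@@:4]12CCC[C@@H:5]1[O:7][N:9]=[N:3]2`. No bond is lost in the drawing: C5-C4 drops to a single bond, and O7-N9 drops to a single bond. As drawn, from left to right, this step is a 1,3-dipolar cycloaddition of nitrous oxide to an alkene.

Take the two molecules one at a time. Nitrous oxide is `[N-:3]=[N+:9]=[O:7]`: N9 stands in the middle and bears the positive formal charge, N3 at one end bears the negative one, and O7 stands at the other end. The alkene is `CC(C)(C)O[C:4]1=[CH:5]CCC1`, a five-membered carbon ring. Its double bond joins C4 and C5. C4 carries the oxygen of the tert-butoxy group, and C5 carries one hydrogen.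

Now the right-hand side, `CC(C)(C)O[C@@:4]12CCC[C@@H:5]1[O:7][N:9]=[N:3]2`. There O7 is bonded to C5, N3 is bonded to C4, and N9 links O7 to N3. C4 takes N3 and C5 takes O7, so the three-atom chain closes onto the two carbons of the double bond. A new ring runs through O7, N9, N3, C4 and C5, and it shares C5-C4 with the carbon ring. C4 still carries the tert-butoxy group, and C5 still carries its hydrogen.

Now walk the path from the reactant end. Before we put numbers on it, two conventions. Unless something else is named, an energy here is an electronic energy at B3LYP-D3(BJ)/def2-SVP in the gas phase and a barrier is counted from the complex of the two partners. The charges are IAO charges and the bond orders are of Wiberg's kind, in the IAO basis.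

What do you find at O7-C5 and N3-C4 on the way up? The point at 27% of the stretch of the path in which the bonds change has an electronic energy at B3LYP-D3(BJ)/def2-SVP in the gas phase of 27.1 kcal/mol above the complex of the two partners, with 2.21 Å for O7-C5 (bond order 0.19), 2.22 Å for N3-C4 (0.22).

Where does the transition state lie? The transition state is reached at 43% of the stretch of the path in which the bonds change. Judged by how far the bond changes have come, the transition state is early.

How high is the barrier you have to cross there? The calculation gives a 29.6 kcal/mol barrier in electronic energy above the complex of the two partners at B3LYP-D3(BJ)/def2-SVP in the gas phase. Beside it stands a 34.2 kcal/mol barrier in electronic energy above the complex of the two partners at ωB97M-V/def2-TZVP//B3LYP-D3(BJ)/def2-SVP in the gas phase. The path runs in one stage.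

And what do O7-C5 and N3-C4 look like toward the close of the stretch? The point at 95% of the stretch of the path in which the bonds change has an electronic energy at B3LYP-D3(BJ)/def2-SVP in the gas phase of 2.1 kcal/mol above the complex of the two partners, with 1.53 Å for O7-C5 (bond order 0.87), 1.62 Å for N3-C4 (0.83). At 95% of that stretch the path is not yet at its end: the energy there lies 5.4 kcal/mol above the minimum at the product end of the path. The step comes out with a -3.3 kcal/mol reaction energy in electronic energy between the minima at the two ends of the path at B3LYP-D3(BJ)/def2-SVP in the gas phase.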